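The forecaster had only the drawn structures to go on, along with the list of bonds that change and the method to be used; no energy, no length and no geometry from the calculation was in view. The two starting molecules are `[CH3:9][CH2:2][CH3:6]` and `[NH2:1][N:10]=[O:3]`, and the products are `[CH2:9]=[CH2:2]` and `[CH3:6][N@@H+:10]([NH2:1])[O-:3]`. To fix the names, partner A is `[NH2:1][N:10]=[O:3]`, which bears N1, O3 and N10, and partner B is `[CH3:9][CH2:2][CH3:6]`, which bears C2, H9, C6 and C9.

On paper the step is easy to follow. C9-H9 breaks and C2-C6 breaks. The hydrogen and the methyl group both end up on one nitrogen: H9-N10 forms and C6-N10 forms. What is left of the hydrocarbon is a two-carbon piece in which C2-C9 rises to a double bond, while in the other partner N10-O3 drops to a single bond. The reacting atoms N10, C6, C2, C9 and H9 close a ring of five atoms at the transition state.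

The forecaster reasoned that a ring of this size would be an awkward arrangement for a fragmentation of this kind. It reasoned that a plain carbon-carbon single bond in an unactivated hydrocarbon would have to be pulled apart, with only the emerging double bond expected as compensation. On the other side, the forecaster thought that N10 would have to take on two new single bonds and that the charge-separated product should lie well above the starting materials. The forecaster concluded that the barrier should come close to the strength of the bond being broken. It also expected the transition state to be displaced toward the products. The forecaster pictured C2-C6 stretched well past a normal single bond, with the methyl group expected to be all but detached. C9-H9 was expected to be clearly elongated, with H9 thought to be already engaged by N10.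

Now to what the calculation gives, geometry to begin with. The saddle point shows 1.16 Å for H9-N10 and 2.27 Å for C6-N10 and 1.51 Å for C9-H9 and 2.30 Å for C2-C6 at the transition state. For scale, the hydrocarbon starts with C9-H9 at 1.10 Å at the reactant end of the path and C2-C6 at 1.53 Å. The finished product has H9-N10 at 1.04 Å at the product end of the path and C6-N10 at 1.50 Å.

How far has each bond gone at that point? A word on definitions: charges are IAO charges and bond orders are Wiberg bond orders in the IAO basis, at B3LYP-D3(BJ)/def2-SVP. For the hydrogen transfer, C9-H9 has made 73% of its change in bond order at the transition state, and H9-N10 has made 71% of its change in bond order. For the methyl transfer, C2-C6 has made 60% of its change in bond order, while C6-N10 has made 33% of its change in bond order. Overall, on average the four forming and breaking bonds stand at 59% of their change in bond order. As for the course of events, along the path the bonds change in one stage, and along the path C6-N10 lags behind C2-C6. The methyl carbon carries -0.38 e on C6 at the reactant end of the path and then -0.52 e on C6 at the transition state.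

Next the energies, and here too a convention is needed: energies are given in electronic energy at ωB97M-V/def2-TZVP//B3LYP-D3(BJ)/def2-SVP in the gas phase, unless something else is named, and a barrier is counted from the complex of the two partners. The calculation gives a barrier of 108.6 kcal/mol in electronic energy above the complex of the two partners at ωB97M-V/def2-TZVP//B3LYP-D3(BJ)/def2-SVP in the gas phase. For the step as a whole the calculation gives a reaction energy of 42.9 kcal/mol in electronic energy between the minima at the two ends of the path at ωB97M-V/def2-TZVP//B3LYP-D3(BJ)/def2-SVP in the gas phase.

Where does the cost sit? When the transition state is split into its two deformed partners, the 3.6 kcal/mol of electronic energy to distort partner A, the 120.5 kcal/mol of electronic energy to distort partner B and the electronic interaction energy of -28.6 kcal/mol between them add up to the barrier of 95.5 kcal/mol in electronic energy above the separated molecules at B3LYP-D3(BJ)/def2-SVP in the gas phase.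

That leaves the guesses, taken one at a time. On the height of the climb, the blind forecast of 92.0 kcal/mol for the barrier in electronic energy above the complex of the two partners at ωB97M-V/def2-TZVP//B3LYP-D3(BJ)/def2-SVP in the gas phase came out 16.6 kcal/mol too low. On the place of the saddle point along the path, the blind forecast that the transition state would be late does not hold: this is a central transition state. On the bond to hydrogen that is given up, the blind forecast of 1.40 Å for C9-H9 at the transition state came out 0.11 Å too short, which counts as a hit. On the carbon-carbon bond that is given up, the forecast of 2.15 Å for C2-C6 came out 0.15 Å too short, which counts as a hit.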